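The groups at the reacting atoms can be read straight off the drawing: `C=[CH:2][CH:8](C)/[C:4](N)=[N:5]/N>>C=[CH:2][N:5](N)/[C:4](N)=[CH:8]\C`. In this step a carbon-nitrogen bond forms, a carbon-carbon bond breaks, a carbon-carbon single bond becomes a double bond and a carbon-nitrogen double bond becomes a single bond; the steps of its class, steps that start from one molecule, taken from a public data set and computed anew, all share this pattern of bonds between the same elements. The sorting looks at the changing bonds and at which of them share an atom, at nothing beyond in the molecule; the members hold up to 10 non-hydrogen atoms.

The reactant is an open chain. C8 is a saturated carbon that carries a methyl group and one hydrogen, and it has two further carbon neighbours: C2, the inner carbon of a vinyl group, and C4. C4 carries an amino group and is double-bonded to N5. N5 carries a second amino group, joined to it through a nitrogen-nitrogen bond. The reacting atoms make up the chain C2, C8, C4, N5, and C2 and N5 are its two ends, with no bond between them in the reactant. At the saddle point these reacting atoms form a ring of four atoms. C8-C2 breaks and C2-N5 forms, which takes the vinyl group off C8 and puts it on N5. In the same step C8-C4 rises to a double bond and C4-N5 drops to a single bond. Reactant and product are isomers. In the product N5 bears three neighbours: C2, C4 and the nitrogen of its amino group. C8 now bears the methyl group, one hydrogen and the new double bond to C4.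

In this class one molecule passes through the saddle point; level, geometries and harmonic frequencies: B3LYP-D3(BJ)/def2-SVP, gas phase; both barriers count from the minimum at the reactant end of the path. Vibrations keep half a quantum each even at absolute zero: the zero-point energy; its change on the way to the saddle point goes into the barrier. In electronic energy the barrier is 62.4 kcal/mol, with zero-point energy 59.7 kcal/mol: this step's correction comes to -2.7 kcal/mol. 281 steps of the class are counted: their median correction is -2.1 kcal/mol, and four of five run from -3.2 kcal/mol to -1.4 kcal/mol; this step's correction lies inside that range. With 2.1 kcal/mol taken off, the electronic barrier met the barrier with zero-point energy within 1.1 kcal/mol in at least four of five counted steps; the same serves for a further step of the class. The rule's answer for this step is 60.3 kcal/mol, the calculated barrier 59.7 kcal/mol; they part by 0.6 kcal/mol: inside the margin.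

How often such an estimate holds was counted on some computed cases of the class; for further cases it may hold less often.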